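`CC(C)(O)C[CH2:3][C:8]#[N:1]`

Two bonds define this step, C3-N1 to be made and C3-C8 to be broken, in the reaction `CC(C)(O)C[CH2:3][C:8]#[N:1]>>CC(C)(O)C[CH2:3][N+:1]#[C-:8]`. This step is classed by the bonds that change in it: a carbon-nitrogen bond forms and a carbon-carbon bond breaks; the other members are steps that start from one molecule, taken from two public data sets and computed anew, that share this pattern. In the steps of one class the same bonds change and the same ones share an atom; the members have at most 10 non-hydrogen atoms. The reactant, `CC(C)(O)C[CH2:3][C:8]#[N:1]`, is a neutral nitrile with a saturated open chain, and no atom in it bears a formal charge. At one end of the chain stands a tertiary carbon that carries a hydroxyl group and two methyl groups. An unlabelled methylene carbon links this centre to C3, a second methylene carbon with two hydrogens. C3 is bonded to C8, the carbon of the cyano group, and C8 is joined by a triple bond to N1. N1 is the terminal atom of the chain, and neither atom of the cyano group bears hydrogen. The two bonds that change share C3, and their other ends, C8 and N1, are the two atoms of the cyano group. The step is an isomerisation of one molecule, with the same atoms in both structures. The product, `CC(C)(O)C[CH2:3][N+:1]#[C-:8]`, is an isocyanide: C3 now bears N1, which carries a formal positive charge, and C8 is the terminal atom, with a formal negative charge and N1 as its only neighbour. In this class one molecule passes through the saddle point; level, geometries and harmonic frequencies: B3LYP-D3(BJ)/def2-SVP; an ideal gas, 298.15 K, 1 atm; barriers count from the minimum at the reactant end of the path. A free energy of activation holds more than the electronic barrier: the changes in zero-point energy and thermal enthalpy, and the entropy change times minus the temperature. -1.9 kcal/mol: that is the correction of this step, whose barrier is 63.5 kcal/mol in electronic energy and 61.6 kcal/mol in free energy. In the 250 steps counted for this class the median correction is -2.0 kcal/mol, four in five from -3.3 kcal/mol to -1.3 kcal/mol; this step's correction lies inside that range. For a further step of the class: its electronic barrier less 2.0 kcal/mol, margin 1.3 kcal/mol: enough in at least four of five counted steps. On this step the rule predicts 61.5 kcal/mol, the calculation finds 61.6 kcal/mol, 0.1 kcal/mol away, inside the margin.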